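Begin with the bonds, and read them off the reaction as drawn: `N#CC[C:8]#[N+:6][N-:5][C:4](C(F)(F)F)=[CH2:3]>>N#CC[C:8]1=[N:6][N:5]=[C:4](C(F)(F)F)[CH2:3]1`. One new bond has to be made, C8-C3, and it closes the ring. No bond breaks as drawn. The rest is a reshuffling among bonds already there: C4-C3 drops to a single bond, N5-C4 rises to a double bond, and C8-N6 drops to a double bond. Count the atoms in the product and you find a five-membered ring, with the trifluoromethyl group on one ring carbon and the chain bearing the cyano group on another.

As drawn, from left to right, this step is a 1,5-electrocyclisation of an N-vinyl nitrile imine.

Two questions stay open for you. How high is the saddle point on the way to this ring? And when somebody quotes "the barrier", which number do they mean, given that one saddle point can be quoted in several ways?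

Fix the convention to begin with: unless something else is named, barriers are counted from the reactant at its lowest located minimum and given in electronic energy, in the gas phase, at ωB97M-V/def2-TZVP//B3LYP-D3(BJ)/def2-SVP. The calculation gives the step a 15.1 kcal/mol barrier in electronic energy above the reactant at its lowest located minimum at ωB97M-V/def2-TZVP//B3LYP-D3(BJ)/def2-SVP in the gas phase.

Now walk from that bare electronic energy through the other kinds. What comes next? Zero-point energy is the energy of vibration that a molecule keeps even in its lowest vibrational state. With that term included, the step has a 14.2 kcal/mol barrier in electronic energy with zero-point energy above the reactant at its lowest located minimum at ωB97M-V/def2-TZVP//B3LYP-D3(BJ)/def2-SVP in the gas phase. Taken as a shift, at B3LYP-D3(BJ)/def2-SVP in the gas phase, electronic energy with zero-point energy in place of electronic energy moves the barrier, counted from the reactant at its lowest located minimum, by 0.9 kcal/mol: the two values count as about the same.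

Enthalpy is the next stop. Here the step shows a 13.6 kcal/mol barrier in enthalpy above the reactant at its lowest located minimum at ωB97M-V/def2-TZVP//B3LYP-D3(BJ)/def2-SVP in the gas phase. Taken as a shift, at B3LYP-D3(BJ)/def2-SVP in the gas phase, enthalpy in place of electronic energy lowers the barrier, counted from the reactant at its lowest located minimum, by 1.5 kcal/mol.

And free energy? The step has a 15.0 kcal/mol barrier in free energy (harmonic, 1 atm) above the reactant at its lowest located minimum at ωB97M-V/def2-TZVP//B3LYP-D3(BJ)/def2-SVP in the gas phase. As a shift, at B3LYP-D3(BJ)/def2-SVP in the gas phase, free energy (harmonic, 1 atm) in place of electronic energy moves the barrier, counted from the reactant at its lowest located minimum, by 0.1 kcal/mol: the two values count as about the same.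

What happens when you change the treatment of the low modes? You get a 14.8 kcal/mol barrier in free energy (low modes after Grimme, 1 atm) above the reactant at its lowest located minimum at ωB97M-V/def2-TZVP//B3LYP-D3(BJ)/def2-SVP in the gas phase. In shift form, at B3LYP-D3(BJ)/def2-SVP in the gas phase, free energy (low modes after Grimme, 1 atm) in place of electronic energy moves the barrier, counted from the reactant at its lowest located minimum, by 0.3 kcal/mol: the two values count as about the same.

The standard state comes at the end of this walk. With harmonic modes, you get a 15.0 kcal/mol barrier in free energy (harmonic, 1 M) above the reactant at its lowest located minimum at ωB97M-V/def2-TZVP//B3LYP-D3(BJ)/def2-SVP in the gas phase. With the Grimme treatment of the low modes, you get a 14.8 kcal/mol barrier in free energy (low modes after Grimme, 1 M) above the reactant at its lowest located minimum at ωB97M-V/def2-TZVP//B3LYP-D3(BJ)/def2-SVP in the gas phase.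

From where is all this counted? So far, from the reactant at its lowest located minimum. One molecule enters here, so there is no pair of partners to pull apart. The path does have a starting point of its own, though, the minimum at its reactant end. Counted from there, the step has a 15.1 kcal/mol barrier in electronic energy above the minimum at the reactant end of the path at ωB97M-V/def2-TZVP//B3LYP-D3(BJ)/def2-SVP in the gas phase.

Where does the step lead? It has a reaction energy of -51.6 kcal/mol in electronic energy between the minima at the two ends of the path at ωB97M-V/def2-TZVP//B3LYP-D3(BJ)/def2-SVP in the gas phase. The same path shows a reaction energy of -39.8 kcal/mol in electronic energy between the minima at the two ends of the path at B3LYP-D3(BJ)/def2-SVP in the gas phase.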